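`C[C@@:4]1(c2ccc(Cl)cc2)[CH2:8][C:1](=O)[O:2]1`

Take C8-C1 and C4-O2, the two bonds that have to break in this reaction: `C[C@@:4]1(c2ccc(Cl)cc2)[CH2:8][C:1](=O)[O:2]1>>C[C:4](c1ccc(Cl)cc1)=[CH2:8].O=[C:1]=[O:2]`. The step drawn here, read from left to right, is a loss of carbon dioxide from a beta-lactone ([2+2] cycloreversion to an alkene).

What do you have on the left? One molecule, built on a four-membered ring. Its ring atoms, in order, are C4, C8, C1 and O2. What does each of them carry? C1 is a carbonyl carbon, with an oxygen outside the ring joined to it by a double bond. O2 is the ring oxygen, singly bonded to both C1 and C4. C8 is a methylene carbon with two hydrogens. C4 carries a methyl group and a phenyl ring with chlorine at its para position, and with O2 and C8 that gives it four different partners, so C4 is the stereocentre of the drawing.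

And on the right? Two separate molecules. One is the alkene `[CH2:8]=[C:4](C)c1ccc(Cl)cc1`: here C8-C4 rises to a double bond, and C8 is a methylene end. The other is carbon dioxide, `O=[C:1]=[O:2]`: here O2-C1 rises to a double bond, and O2 is bound to C1 alone. C4 now has three partners, and the drawing marks no stereocentre.

Both levels are run on one set of geometries, from B3LYP-D3(BJ)/def2-SVP; electronic energies in the gas phase are used throughout; by reaction energy is meant the difference between the separate, relaxed molecules of the two sides. For this step the calculation gives a reaction energy of -9.4 kcal/mol at M06-2X/def2-TZVP and of -7.2 kcal/mol at ωB97M-V/def2-TZVP; that is a shift of +2.2 kcal/mol. Within the class, over 172 counted steps, the same change of level shifts the reaction energy by +1.9 kcal/mol in the median, by +1.2 kcal/mol to +2.3 kcal/mol in eight of ten; among those counted, this step lies inside that span. Given a further step of the class, its reaction energy at M06-2X/def2-TZVP plus 1.9 kcal/mol stands for the one at ωB97M-V/def2-TZVP, usually to within 0.7 kcal/mol (how far that span reaches from its median); what the margin covers is the shift's spread among the counted steps, not the error of either level. On this step: -9.4 kcal/mol plus 1.9 kcal/mol gives -7.5 kcal/mol, where ωB97M-V/def2-TZVP gives -7.2 kcal/mol; the difference, 0.3 kcal/mol, is inside the margin.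

How often such an estimate holds was counted on some computed cases of the class; for further cases it may hold less often.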